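The bonds to make and break come straight from the drawing, `CC(C)(c1ccoc1)[C:7]#[CH:9].C[S:5][OH:3]>>CC(C)(c1ccoc1)[C:7](=[CH2:9])[S@:5](C)=[O:3]`: C9-H3 and C7-S5 form, and O3-H3 breaks. As drawn, from left to right, this step is a syn addition of a sulfenic acid to an alkyne over five centres, giving the vinyl sulfoxide.

On the left stand two molecules. The alkyne `[CH:9]#[C:7]C(C)(C)c1ccoc1` ends in C9, which carries one hydrogen and is triple-bonded to C7. C7 is attached to a carbon bearing two methyl groups and a furan ring, a five-membered ring with one oxygen; the link to that ring runs through a ring carbon that has no bond to the ring oxygen. In the sulfenic acid `C[S:5][OH:3]`, S5 carries a methyl group and O3, and O3 carries H3. On the right stands one molecule, the vinyl sulfoxide `[CH2:9]=[C:7]([S@:5](C)=[O:3])C(C)(C)c1ccoc1`. H3 passes from O3 to C9, which now carries two hydrogens as a methylene end. On this side, C7 and C9 are joined by a double bond. S5 has three partners here: the methyl carbon, O3 and C7. The sulfur-oxygen link, drawn single in the acid, is drawn double in the sulfoxide, and S5 is drawn with a defined configuration.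

The energies are electronic, in the gas phase; the geometries come from B3LYP-D3(BJ)/def2-SVP and stay the same at both levels; by reaction energy is meant the difference between the separate, relaxed molecules of the two sides. This step's reaction energy reads -27.6 kcal/mol at B3LYP-D3(BJ)/def2-SVP and -32.5 kcal/mol at B3LYP-D3(BJ)/def2-TZVP; that is a shift of -4.9 kcal/mol. For this class (289 counted steps), the median shift is -5.9 kcal/mol, with eight of ten between -6.6 kcal/mol and -4.5 kcal/mol; among those counted, this step lies inside that span. For a further step of this class, take 5.9 kcal/mol off its reaction energy at B3LYP-D3(BJ)/def2-SVP to estimate the one at B3LYP-D3(BJ)/def2-TZVP; 1.4 kcal/mol is the margin, that span's farthest reach from its median; the margin tells how well the one level can stand in for the other in this class, not how accurate either is. Worked on this step, -27.6 kcal/mol less 5.9 kcal/mol makes -33.5 kcal/mol; at B3LYP-D3(BJ)/def2-TZVP the calculation gives -32.5 kcal/mol; the difference, 1.0 kcal/mol, is inside the margin.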